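Let us begin with what is on the board. In `C[C:1](C)=[N+:3]=[N-:8]` the carbon end, C1, carries two methyl groups and no hydrogen, and it is joined to the central nitrogen N3, which is joined in turn to the terminal nitrogen N8. In `C[C:4]#[C:2]CO` the triple bond runs between C4 and C2. C4 carries a methyl group and C2 carries a hydroxymethyl group. Each alkyne carbon thus bears one carbon substituent, and the two substituents differ by the hydroxyl group at the far end of one of them.

Two orientations are open to us. Path 1 is `C[C:1](C)=[N+:3]=[N-:8].C[C:4]#[C:2]CO>>C[C:1]1(C)[N:3]=[N:8][C:2](CO)=[C:4]1C`: C1-C4 forms and N8-C2 forms. Path 2 is `C[C:1](C)=[N+:3]=[N-:8].C[C:4]#[C:2]CO>>C[C:1]1(C)[N:3]=[N:8][C:4](C)=[C:2]1CO`: C1-C2 forms and N8-C4 forms. Each path makes one carbon-carbon bond and one carbon-nitrogen bond, and each product is a ring of five atoms. On either path C1-N3 drops to a single bond, and the triple bond of the alkyne ends up as a double bond in the ring. The difference lies in the neighbours. Path 1 sets the methyl-bearing C4 beside C1 and the hydroxymethyl-bearing C2 beside N8, and path 2 swaps these two places.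

What should we expect from the drawing alone? The forecaster reasoned that C1 would be the most nucleophilic site of the diazo compound and would seek the alkyne carbon poorer in electrons. The forecaster thought that the hydroxymethyl group would withdraw weakly through the bonds, so C4 should accept electron density from C1 and C2 should bond to N8. The forecaster argued that the two methyl groups on C1 would get in the way of the hydroxymethyl group at the forming C1-C2 bond of path 2. A third effect should help path 1: the hydroxyl group should sit close to N8 in that transition state and should draw a weak attraction from it. From all this the forecaster expected that path 1 would have the lower barrier.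

Here the level is ωB97M-V/def2-TZVP//B3LYP-D3(BJ)/def2-SVP in the gas phase, energies are told in electronic energy and a barrier is measured from the separated molecules, save where something else is named. The blind forecast that path 1 would have the lower barrier does not hold: the barrier in electronic energy above the separated molecules at ωB97M-V/def2-TZVP//B3LYP-D3(BJ)/def2-SVP in the gas phase on path 1, 13.2 kcal/mol, and that on path 2, 13.6 kcal/mol, are about the same. Side by side, the barrier in electronic energy above the separated molecules at ωB97M-V/def2-TZVP//B3LYP-D3(BJ)/def2-SVP in the gas phase of path 2 and that of path 1 lie 0.4 kcal/mol apart, which counts as about the same. For the verdict, path 1 and path 2 lie too close to name a winner.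

Now we go to the saddle points themselves. At each one the reacting atoms form a ring of five atoms. We draw in the two forming bonds of the first and write beside them lengths of 2.30 Å for C1-C4 and 2.33 Å for N8-C2 at the transition state of path 1. Next to that drawing go lengths of 2.32 Å for C1-C2 and 2.29 Å for N8-C4 at the transition state of path 2.

We fix our terms before we talk about progress along the path or about charges: charges are IAO charges and bond orders are Wiberg bond orders in the IAO basis, at B3LYP-D3(BJ)/def2-SVP. Where do these two structures stand between reactants and product? The transition state is early in both paths.

Next we put charges on the drawings. The two paths are about the same in the charge on C1 and the charge on N8, all at the transition state. That leaves the two alkyne carbons to write down. On the first drawing we note -0.09 e on C4 at the transition state of path 1 and -0.10 e on C2. On the second we note -0.06 e on C4 at the transition state of path 2 and -0.13 e on C2.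

Now we turn to the two rings at the far end of the paths. The reaction energy in electronic energy between the separate, relaxed molecules of the two sides at ωB97M-V/def2-TZVP//B3LYP-D3(BJ)/def2-SVP in the gas phase on path 1, -61.4 kcal/mol, and that on path 2, -60.6 kcal/mol, are about the same. We close with a second pair of barriers: the barrier in electronic energy above the separated molecules at B3LYP-D3(BJ)/def2-SVP in the gas phase on path 2, 10.8 kcal/mol, is higher than that on path 1, 9.7 kcal/mol.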